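Which bonds change in these two rearrangements, and what does the calculation find for the climb to each saddle point?

`C[c:1]1cc(N)[o:10][cH:11]1>>C[C@@H:1]1C=C(N)[O+:10]=[C-:11]1` is the first reaction. In it C11-H11 breaks and C1-H11 forms. One bond breaks and one forms, and the same hydrogen, H11, stands at one end of each. `C[C@@H:4]1[CH2:6][C@@:3]1(N)[CH:8]=O>>C/[CH:4]=[C:3](\N)[CH2:6][CH:8]=O` is the second reaction. In it C3-C8 breaks, C4-C6 breaks and C6-C8 forms, and every atom in these three bonds is a carbon.

Now the molecules themselves. The starting molecule of the first reaction, `C[c:1]1cc(N)[o:10][cH:11]1`, is a furan, a five-membered ring of four carbons and one oxygen. C1 bears a methyl group. C11 lies between C1 and the ring oxygen O10, and it carries H11. On the other side of O10 stands the carbon with the amino group, and one further ring carbon with a hydrogen of its own joins that carbon to C1.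

The product is `C[C@@H:1]1C=C(N)[O+:10]=[C-:11]1`. Here C1 has four single bonds: to the methyl group, to the former H11, to C11 and to the neighbouring ring carbon. The drawing marks C1 as a stereocentre. C11 has given up its hydrogen and is drawn with a negative charge and a double bond to O10, which is drawn with a positive charge. The other two ring carbons share a double bond, and the amino group stays where it was. The ring is still closed and still has five members. What is new at the end is a saturated ring carbon and a pair of formal charges on two neighbouring ring atoms. H11 has moved from one carbon to the carbon beside it. At the saddle point three of the four named atoms, C1, C11 and H11, close a ring, and O10 stands outside it.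

The starting molecule of the second reaction, `C[C@@H:4]1[CH2:6][C@@:3]1(N)[CH:8]=O`, is a cyclopropane, a three-membered ring of carbons. Its members are C3, C4 and C6. C4 bears a methyl group and one hydrogen. C6 is a methylene group. C3 bears two groups, an amino group and a formyl group, and C8 is the carbon of the formyl group.

In the product, `C/[CH:4]=[C:3](\N)[CH2:6][CH:8]=O`, the ring is gone and an open chain is left. C6 has let go of C4 and taken up C8, while C3 has let go of C8. C3-C4 rises to a double bond. The chain now runs from the methyl group through C4, C3 and C6 to C8 and its oxygen. The formyl group has moved from C3 to C6, and the amino group sits on a carbon of the new double bond. At the saddle point the reacting atoms C3, C4, C6 and C8 form a ring of four atoms.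

Read off the drawings, the two have several things in common. Each molecule has five carbons, one nitrogen and one oxygen, and each bears one methyl group and one amino group that take no part in the bonds that form or break. Each starts with a ring. They also differ in many ways. The furan keeps its ring, and the cyclopropane opens. The oxygen is a ring member in the furan and sits in a carbonyl group outside the ring in the cyclopropane. The furan's product is drawn with formal charges, and the open chain is drawn with none. Set side by side by what moves, in the first reaction a hydrogen is among the atoms whose bonds form or break, in the second reaction none is; both start from one molecule and end as one.

The level is ωB97M-V/def2-TZVP on geometries from B3LYP-D3(BJ)/def2-SVP in the gas phase throughout; each barrier is counted from the minimum at the reactant end of the path. Temperature 298.15 K; zero-point and thermal terms from a frequency calculation at B3LYP-D3(BJ)/def2-SVP. The first reaction's barrier in kcal/mol: electronic energy 61.5; with zero-point energy 58.4; enthalpy 58.2; free energy (harmonic, 1 atm) 58.7; free energy (low modes after Grimme, 1 M) 58.7. For the second reaction, in kcal/mol: 64.4 in electronic energy, 61.8 with zero-point energy, 61.7 as an enthalpy, 61.7 as a free energy (harmonic, 1 atm), 61.9 as a free energy (low modes after Grimme, 1 M). From 1 atm to 1 M neither free-energy barrier moves: in each reaction one species becomes one saddle point. What is left of the last step once the standard state is set aside, 0.0 in the first reaction and +0.2 kcal/mol in the second, is the low modes' treatment after Grimme.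

H11 travels from C11 to C1, and the first reaction's zero-point step, -3.1 kcal/mol, lies between the first and the last tenth of the 830 reactions from one molecule, where a hydrogen goes from carbon to carbon: median -3.7, first and last tenth -5.2 and -2.7 kcal/mol. In the ring of C3, C4, C6 and C8 every member is a carbon, and among the 2,894 reactions from one molecule with no hydrogen among the atoms whose bonds form or break, whose changing bonds close a ring of four, the zero-point step has a median of -1.9 and its first and last tenth at -3.3 and -0.8 kcal/mol: the second reaction's, -2.6 kcal/mol, lies between these two tenths. With the hydrogen shift and the formyl shift next to each other, adding zero-point energy moves the first reaction's barrier by -3.1 and the second's by -2.6 kcal/mol: about the same step in both. Counting bonds to hydrogen off the drawings gives seven in the furan and nine in the cyclopropane; the first reaction has seven modes above 2,500 cm-1 in the reactant and six at the saddle point; the second has nine and nine; in both the first count equals the number of bonds to hydrogen atoms. The bonds to hydrogen that change are C11-H11, which breaks, and C1-H11, which forms; of the two zero-point steps the modes above 2,500 cm-1 give -4.5 in the first reaction and -0.1 kcal/mol in the second, 4.4 kcal/mol apart, the lower in the first reaction; all other modes together give +1.4 in the first and -2.5 kcal/mol in the second. Pairs that set a hydrogen shift beside an all-carbon rearrangement have been counted too: this pair's two zero-point steps are about the same; in 79 of 100 pairs of this kind the zero-point step is the lower where a hydrogen is among the atoms whose bonds form or break. Between the furan's hydrogen shift and the cyclopropane's formyl shift, the first reaction's barrier less the second's is -2.9 kcal/mol in electronic energy and -3.2 kcal/mol in free energy (low modes after Grimme, 1 M): the gap moves by no more than 1.0 kcal/mol.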